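How far apart do two kinds of calculation put the barrier of this step, and what do I allow for on the next step of its class?

Start with the groups that the drawing places on the reacting atoms: `N[CH:2]1[NH:9][CH2:5]CN[CH:8]1O>>N[CH-:2]/[NH+:9]=[CH:5]\CN[CH2:8]O`. The steps of its class are taken from two public data sets and computed anew: those in which the same pattern of bonds between the same elements forms, breaks and changes in order.

The reactant is a piperazine, a saturated six-membered ring with two nitrogens. C2 bears an amino group and one hydrogen, and its ring neighbours are N9 and C8. C8 bears a hydroxyl group and one hydrogen, and its other ring neighbour is the unlabelled ring nitrogen. So each of these two adjacent carbons carries two nitrogen or oxygen substituents, counting the ring nitrogen beside it: C2 has two nitrogens, and C8 has one nitrogen and one oxygen. N9 is a secondary amine nitrogen, with one hydrogen of its own, and it stands between C2 and C5. C5 is a ring methylene, one of whose two hydrogens is H5, and its remaining ring neighbour is an unlabelled methylene.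

Now read across the arrow. The C8-C2 bond breaks, and the ring opens. The C5-H5 bond breaks as well, and H5 ends up on the other carbon of the broken bond, where the new C8-H5 bond forms. At the saddle point, the reacting atoms C2, N9, C5, H5 and C8 form a ring of five atoms. The product is an open chain in which C5-N9 rises to a double bond. N9 bears a formal positive charge and C2 a formal negative charge, with its amino group and hydrogen still in place, while C8 now bears two hydrogens beside its hydroxyl group.

Counted from the minimum at the reactant end of the path: electronic energies, gas phase, geometries from B3LYP-D3(BJ)/def2-SVP throughout. This step's barrier is 88.9 kcal/mol at M06-2X/def2-TZVP and 90.3 kcal/mol at ωB97M-V/def2-TZVP: it moves by +1.4 kcal/mol. The class's own record, 79 steps computed alike: a median move of +0.4 kcal/mol, eight of ten from -0.1 kcal/mol to +0.8 kcal/mol: this step lies over the upper end of that span. Between M06-2X/def2-TZVP and ωB97M-V/def2-TZVP the class's median move is small, +0.4 kcal/mol: on a next step of this class computed alike it is the allowance that counts: 0.5 kcal/mol around the barrier at M06-2X/def2-TZVP with the median added, as in eight of ten or more of these steps. This step's own sum, 89.3 kcal/mol, misses its barrier at ωB97M-V/def2-TZVP by 1.0 kcal/mol: more than the allowance; without the median added the miss is 1.4 kcal/mol; this step is one of the 79 steps counted.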